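The reaction `COC[C:7]#[N+:6][S-:2].CS[CH:1]=[CH2:5]>>COC[C:7]1=[N:6][S:2][CH2:5][C@@H:1]1SC` has two bonds to make, C7-C1 and S2-C5, and no bond that breaks outright. What it gives up is bond order: C1-C5, the double bond of the vinyl group, drops to a single bond, and C7-N6, drawn triple in the reactant, is drawn double in the product.

Taking the partners one at a time shows where these changes sit. In `COC[C:7]#[N+:6][S-:2]` a chain of three heavy atoms runs from C7 through N6 to S2, with a formal positive charge on N6 and a formal negative charge on S2; C7 also carries the methoxymethyl group. In `[CH2:5]=[CH:1]SC` the two alkene carbons differ: C1 bears the methylthio group and one hydrogen, and C5 is the methylene end. C7 and S2 are the two ends of the chain, and C1 and C5 are the two ends of the double bond, so each end of one partner can meet an end of the other. N6 gains no new neighbour. The pairing as drawn puts C7 on the carbon with the methylthio group and S2 on the methylene end.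

The product `COC[C:7]1=[N:6][S:2][CH2:5][C@@H:1]1SC` is a five-membered ring of C7, N6, S2, C5 and C1, and it bears no formal charges. It holds two sulfur atoms: S2 in the ring and the sulfur of the methylthio group outside it, still on C1. The methoxymethyl group stays on C7. C1, now bonded to C7, C5, that outer sulfur and one hydrogen, is a stereocentre, drawn with a single configuration.

All of this is one step, with one saddle point between the partners and the ring. How high does that saddle point stand?

Energies are electronic, at B3LYP-D3(BJ)/def2-SVP; the barrier is counted from the complex of the two partners; each number in a solvent rests on single points at the gas-phase geometries and is set against the gas phase; 0.5 kcal/mol or less counts as about the same. For this step the calculation finds a barrier of 14.0 kcal/mol in the gas phase. In the conductor-like model acetonitrile raises the barrier by 0.6 kcal/mol and toluene raises it by 0.3 kcal/mol: the second counts as about the same as in the gas phase. In SMD acetonitrile raises the barrier by 0.6 kcal/mol and toluene raises it by 0.6 kcal/mol. For each solvent the two continuum models, the conductor-like one and SMD, give barriers within 0.5 kcal/mol of each other. The charges are IAO charges. As drawn, the labelled atoms are C7, N6 and S2 of the chain and C1 and C5 of the vinyl group; C7-C1 and S2-C5 form, C1-C5 drops to a single bond, and C7-N6 goes from triple to double. Signs aside, the labelled atoms bear about as much charge at the transition state as at the reactant end of the path. Of every 100 steps computed alike whose labelled atoms bear about as much charge, signs aside, at the transition state, acetonitrile in the conductor-like model lowers the barrier in 47, leaves it about the same in 35 and raises it in 18: this step is one of the 18 with the higher barrier; in SMD acetonitrile raises this step's barrier.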